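The bonds to be made and the bonds to be given up are all named by the labels in `C[C:5](Cl)=[C:6]=O.C[C:3](Cl)=[C:4]=O>>C[C@:5]1(Cl)[C:6](=O)[C@@:3](C)(Cl)[C:4]1=O`. The step drawn here, read from left to right, is a [2+2] cycloaddition of two ketenes to a cyclobutane-1,3-dione. Two bonds form: C5-C4 and C6-C3. C5-C6 drops to a single bond, and C3-C4 drops to a single bond. No atom leaves, and both molecules end up whole in the one product.

The two starting molecules are one and the same compound, written twice with different labels. In the molecule labelled C5 and C6, C5 carries a methyl group and a chlorine and is double-bonded to C6. C6 carries a double-bonded oxygen and no other group, which gives the carbon-carbon-oxygen chain of a ketene. The second molecule is built the same way: C3 carries the methyl group and the chlorine, and C4 carries the oxygen.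

The pairing of the new bonds is worth reading with care. C5, the carbon with the methyl group and the chlorine, joins C4, the carbon with the oxygen in its partner. C3, the matching carbon of the second molecule, joins C6. The two methyl-bearing carbons therefore end up across from each other, and so do the two carbons bearing oxygen.

New in the product is a four-membered carbon ring, running C5, C6, C3, C4. C5 and C3 each now bear a methyl group, a chlorine and two ring bonds, and the drawing fixes a configuration at each. C6 and C4 are ring ketone carbons, each with its carbon-oxygen double bond in place.

On geometries from B3LYP-D3(BJ)/def2-SVP throughout: electronic energies in the gas phase, with barriers from the separated molecules. 0.0 kcal/mol: by so much this step's barrier moves from M06-2X/def2-TZVP, 12.1 kcal/mol, to ωB97M-V/def2-TZVP, 12.1 kcal/mol. That move has a median of -0.4 kcal/mol in its class (99 steps computed alike) and runs from -1.3 kcal/mol to +0.2 kcal/mol in eight of ten: this step lies inside that span. Between M06-2X/def2-TZVP and ωB97M-V/def2-TZVP the class's median move is small, -0.4 kcal/mol: on a next step of this class computed alike it is the allowance that counts: 0.9 kcal/mol around the barrier at M06-2X/def2-TZVP with the median added, as in eight of ten or more of these steps. Held against this step: the sum, 11.7 kcal/mol, lies 0.4 kcal/mol from the barrier at ωB97M-V/def2-TZVP, 12.1 kcal/mol: inside the allowance.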